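Which bonds change between the two sides of the step `CO/[C:2]([CH:7]=[O:5])=[C:8](\C)[CH3:9]>>CO/[C:2](=[CH:7]/[OH:5])[C:8](C)=[CH2:9]`, and what is each molecule?

A methyl group with C9 as its carbon stands on C8 and carries H9, and a second methyl group stands on C8 as well. O5 is the oxygen of a formyl group whose carbon is C7; this formyl group stands on C2, which also bears a methoxy group.

The step drawn here, read from left to right, is a [1,5] sigmatropic shift of hydrogen from a methyl group, cis to the carbonyl group, to the oxygen of an enone or enal, giving a dienol.

The reactant is the enal, with its carbonyl group at C7-O5 and its carbon-carbon double bond at C8-C2. The product is the dienol, in which O5 and H9 make up a hydroxyl group on C7 and C9 is a methylene end. The H9-O5 bond is new on the product side, and the H9-C9 bond is gone. C9-C8 rises to a double bond, and so does C2-C7. C8-C2 drops to a single bond, and C7-O5 drops to a single bond.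

The class is one in which one molecule becomes another; each reaction energy is the difference between the reactant and the product, each at its lowest located minimum: what the product side has, less what the reactant side has; the level is B3LYP-D3(BJ)/def2-SVP in the gas phase, for geometries and harmonic frequencies too; 298.15 K, every species an ideal gas at 1 atm. In electronic energy the reaction energy is 12.3 kcal/mol, in free energy 14.1 kcal/mol: this step's correction comes to +1.8 kcal/mol. By itself the entropy term is +1.2 kcal/mol: no molecule is gained or lost, so little free motion is traded for vibration or back; beside the entropy term stands +0.6 kcal/mol of zero-point energy and thermal enthalpy. Class aside, over 14,077 computed steps in which one molecule becomes another, none larger than 26 non-hydrogen atoms, the corrections centre on a median of 0.0 kcal/mol, with four in five between -1.7 kcal/mol and +2.8 kcal/mol; so a step of no known class is estimated by its electronic reaction energy unchanged, with 2.8 kcal/mol as the margin. Narrowed to this class (153 counted steps) the median correction is +1.3 kcal/mol and four in five fall between +0.9 kcal/mol and +1.9 kcal/mol; the step told here stands inside that range. For a further step of the class: add 1.3 kcal/mol to its electronic reaction energy to obtain the one in free energy; margin 0.6 kcal/mol, that range's farthest reach from its median; what the margin covers is the correction's spread, not the error of a reaction energy. Worked on this step, the rule by the count of molecules keeps 12.3 kcal/mol; computed: 14.1 kcal/mol; 1.8 kcal/mol apart, inside the count's margin of 2.8 kcal/mol. By the class's median, 12.3 kcal/mol plus 1.3 kcal/mol, the estimate for this step is 13.6 kcal/mol: a gap of 0.5 kcal/mol to the computed 14.1 kcal/mol, inside the class's margin of 0.6 kcal/mol; of the two the class's rule lands nearer.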